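The bonds to be made and broken can be read from `CC(C)O[C:8]1=[CH:3][C@H:5]2O[C@@H:7]1[CH:6]=[CH:2]2>>CC(C)O[c:8]1[cH:3][cH:5]o[cH:7]1.[CH:2]#[CH:6]`. C5-C2 and C7-C6 break, and no pair of atoms unconnected in the reactant becomes connected. As drawn, from left to right, this step is a retro-Diels-Alder loss of an alkyne from a 7-oxanorbornadiene to a furan.

The reactant `CC(C)O[C:8]1=[CH:3][C@H:5]2O[C@@H:7]1[CH:6]=[CH:2]2` is bicyclic. Its six-membered carbon ring runs through C5, C3, C8, C7, C6 and C2, and a single oxygen atom bridges C5 and C7. That ring holds two carbon-carbon double bonds as drawn, one between C3 and C8 and one between C6 and C2. The oxygen bridge also closes a five-membered ring of the oxygen atom, C5, C3, C8 and C7. This five-membered ring is present in the reactant and survives the step as the ring of the furan `CC(C)O[c:8]1[cH:3][cH:5]o[cH:7]1`. The two carbon atoms C2 and C6 leave it as ethyne, `[CH:2]#[CH:6]`.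

The remaining changes are changes of order between atoms that stay bonded. C6-C2 rises to a triple bond. C5-C3 rises to a double bond. C8-C7 rises to a double bond. C3-C8 drops to a single bond.

The reacting atoms carry very few groups. C2 and C6 each bear one hydrogen atom, and nothing else beyond the carbon neighbours named above. C5 and C7 each bear one hydrogen atom and the bridging oxygen atom. C3 bears one hydrogen atom. C8 bears the only substituent of the molecule, the isopropoxy group, joined through its oxygen atom. The two breaking bonds are therefore different as drawn: next to C7 stands the substituted carbon C8, whereas next to C5 stands C3, which carries hydrogen. The isopropoxy group keeps all of its own bonds through the step. In the furan it stands on C8, a ring carbon bonded to C3 and C7 and separated from the ring oxygen by C7.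

Counted from the minimum at the reactant end of the path, the energies are electronic, at B3LYP-D3(BJ)/def2-SVP in the gas phase; how far a bond has come is measured by the share made of its change in Wiberg bond order from end to end of the path. This step's barrier is 38.8 kcal/mol and its reaction energy +13.9 kcal/mol. The saddle point in numbers: C5-C2 2.21 Å (bond order 0.37) and C7-C6 2.15 Å (bond order 0.39). At the saddle point the two breaking bonds have come 61% of their way on the mean; its class, 90 steps computed alike, has a median of 60%, with eight of ten from 59% to 62%: this step lies at the upper edge of that span, within a point of its end. These steps split at their median reaction energy, +11.2 kcal/mol: the less uphill half has its saddle points at a median of 60%, the other half at 61%: within a point of each other: in this class the two halves do not part; this step is of the more uphill half. Taken class by class, 87 classes computed alike: the classes' saddle points lie at a median of 27% in the third with the most downhill median reaction energies (-107.9 kcal/mol to -31.5 kcal/mol), 39% in the middle third, 51% in the third at the uphill end (-9.5 kcal/mol to +39.7 kcal/mol); this step's class, at +11.2 kcal/mol, belongs to the last third; for related steps textbooks know this direction, the more downhill the earlier the saddle point, as the Hammond postulate. Within 2 points of the median of this step's class: there lie eight of ten or more of its steps, and so much a next step of the class has to allow for.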